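`COC(=O)[C:6](S(C)(=O)=O)=[N+:1]=[N-:5].CO[C:4]#[CH:8]`

Start with what sits on the reacting atoms. The diazo carbon C6 carries a methyl ester group and a methylsulfonyl group, and it has no hydrogen. Bonded to C6 is N1, which bears the formal plus charge, and at the end of the chain stands N5, which bears the formal minus charge. The partner is methoxyacetylene: C4 carries the methoxy group through its oxygen, and C8 is the alkyne end with its one hydrogen.

The reaction as drawn is `COC(=O)[C:6](S(C)(=O)=O)=[N+:1]=[N-:5].CO[C:4]#[CH:8]>>COC(=O)[C@:6]1(S(C)(=O)=O)[N:1]=[N:5][CH:8]=[C:4]1OC`.

What does the drawing ask of these atoms? Two bonds form: C6-C4 joins the diazo carbon to the carbon with the methoxy group, and N5-C8 joins the terminal nitrogen to the carbon with the hydrogen. The three-atom chain and the two alkyne carbons therefore close into a five-membered ring. Read round the ring of the product, the order is C6, N1, N5, C8, C4 and back to C6. C6-N1 drops to a single bond. C4-C8 drops to a double bond, and that double bond keeps the methoxy group on C4 and the hydrogen on C8. N1-N5 is drawn as a double bond on both sides of the arrow, and the formal charges are gone from the product. C6 ends up as a ring carbon with four single bonds, still holding the ester and the methylsulfonyl group. Nothing leaves: every atom of both partners ends up in the product.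

At the saddle point the reacting atoms form a ring of five atoms, and the calculation has the ester carbonyl group turned s-trans to the reacting C6-N1 double bond. How high is this step?

Energies are electronic, at B3LYP-D3(BJ)/def2-SVP; the barrier is counted from the complex of the two partners; each number in a solvent rests on single points at the gas-phase geometries and is set against the gas phase; 0.5 kcal/mol or less counts as about the same.

For this ring closure the calculation finds a barrier of 23.9 kcal/mol in the gas phase.

Acetonitrile raises the barrier by 0.2 kcal/mol in the conductor-like model and lowers it by 0.3 kcal/mol in SMD: both count as about the same as in the gas phase.

Toluene raises the barrier by 0.1 kcal/mol in the conductor-like model and lowers it by 0.3 kcal/mol in SMD: both count as about the same as in the gas phase.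

Acetonitrile and toluene leave the barrier about where the other does, 0.1 kcal/mol apart, both in the conductor-like model.

The charges are IAO charges.

The labelled atoms are C6, N1, N5, C8 and C4, the atoms of the new ring as drawn: at them C6-C4 and N5-C8 form, C6-N1 drops to a single bond and C4-C8 drops to a double bond.

The labelled atoms bear 0.28 e less charge, whatever its sign, at the transition state than at the reactant end of the path.

Take 100 steps computed alike whose labelled atoms bear over 0.10 e less charge, signs aside, at the transition state: acetonitrile in the conductor-like model lowers the barrier in 31 of them, leaves it about the same in 35 and raises it in 34; this step is among the 35 with about the same barrier; in SMD acetonitrile leaves this step's barrier about the same.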